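Before anything else, I look at what hangs on the reacting atoms in `CC(=O)/[CH:4]=[N+:5](/C)[O-:1].COC[C:6]#[CH:9]>>COC[C:6]1=[CH:9][O:1][N:5](C)[C@H:4]1C(C)=O`. As drawn, from left to right, this step is a 1,3-dipolar cycloaddition of a nitrone to an alkyne.

Take the nitrone `CC(=O)/[CH:4]=[N+:5](/C)[O-:1]` atom by atom. C4 holds one hydrogen and an acetyl group, and the carbonyl carbon of that acetyl group is bonded directly to C4. N5 holds a methyl group and is double-bonded to C4. O1 is attached to N5. The drawing puts the formal positive charge on N5 and the formal negative charge on O1.

The alkyne `COC[C:6]#[CH:9]` is terminal. C9 carries a hydrogen. C6 carries a methoxymethyl group, which means a methylene carbon on C6 with the methoxy group on that methylene carbon.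

Now compare these with the product `COC[C:6]1=[CH:9][O:1][N:5](C)[C@H:4]1C(C)=O`. C4 is now joined to C6, the alkyne carbon with the methoxymethyl group. O1 is now joined to C9, the alkyne carbon with the hydrogen. Two bonds form: C4-C6 and O1-C9. One ring closes through C4, C6, C9, O1 and N5, and as drawn it has five atoms. C4-N5 drops to a single bond. C6-C9, a triple bond in the alkyne, is drawn as a double bond in the ring. N5 and O1 stay joined, and the product as drawn carries no formal charge.

Each group stays on the atom where it started. The acetyl group remains on C4, which keeps its hydrogen and is drawn with a defined configuration. The methyl group remains on N5, now a ring nitrogen. The methoxymethyl group remains on C6, and the hydrogen remains on C9, the two ends of the ring's double bond. The carbon with the acetyl group and the carbon with the methoxymethyl group are neighbours in the ring.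

How far have C4-C6 and O1-C9 come at the saddle point of this step? The path from that saddle point runs down to both ends, the two partners on one side and the ring on the other. At the saddle point the reacting atoms form a ring of five atoms, and the carbonyl of the acetyl group is s-trans to the nitrone's C4-N5 double bond.

At B3LYP-D3(BJ)/def2-SVP in the gas phase: electronic energies, counted from the complex of the two partners; a bond's progress is the share made of its change in Wiberg bond order between the path's two ends. This step's barrier is 15.4 kcal/mol and its reaction energy -39.6 kcal/mol. The saddle point has C4-C6 at 2.23 Å (bond order 0.31) and O1-C9 at 2.04 Å (bond order 0.36). On the mean the two forming bonds have come 32% of their way at the saddle point; the 223 steps of its class computed alike show a median of 31%, eight of ten between 28% and 33%: this step lies at the upper edge of that span, within a point of its end. These steps split at their median reaction energy, -43.3 kcal/mol: the more downhill half has its saddle points at a median of 29%, the other half at 32%: in this class the bonds have come less far at the saddle points of the more downhill steps; this step is of the less downhill half. Beside two other classes computed alike, from the most downhill on, each with its median reaction energy and the median of how far the bonds have come at its saddle points: this step's own class, 223 steps: -43.3 kcal/mol, 31%; 209 steps of the kind a four-electron ring opening of a 2H-oxete: -27.6 kcal/mol, 48%; 210 steps of the kind a Diels-Alder reaction of an azine with an alkene: -7.0 kcal/mol, 42%. A next step of this step's class has 3 points to allow for around the class's median: eight of ten or more of its steps keep within that; less far the more downhill that next step is. At the more reliable ωB97M-V/def2-TZVP the median reaction energy for the Diels-Alder reaction of an azine with an alkene would be about -13 kcal/mol in place of -7.0 kcal/mol.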